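Which bonds have to be made and which have to go, and between which labelled atoms, when you read `[CH2:9]=[CH:8][CH:5]=[CH2:4].C1CC[C:6](=[S:3])CC1>>C1CC[C:6]2(CC1)[CH2:9][CH:8]=[CH:5][CH2:4][S:3]2` from left to right? The step drawn here, read from left to right, is a hetero-Diels-Alder reaction of a diene with a thiocarbonyl compound. Two bonds have to be made: C9-C6 and C4-S3. What do you have on the left? The diene `[CH2:9]=[CH:8][CH:5]=[CH2:4]` is an open chain of four carbons, C9, C8, C5 and C4, with a double bond at each end of the chain. Its partner `[S:3]=[C:6]1CCCCC1` is a six-membered carbon ring in which one ring carbon, C6, carries a double bond to the sulfur atom S3. What sits at the atoms that take up the new bonds? You find hydrogens alone at the methylene ends C9 and C4, ring carbons at C6, and nothing further at S3. And on the right? You have one molecule, `[CH:5]1=[CH:8][CH2:9][C:6]2(CCCCC2)[S:3][CH2:4]1`. Which double bonds are gone there? C9-C8 drops to a single bond, C5-C4 drops to a single bond, and C6-S3 drops to a single bond. Where is the new double bond? C8-C5 rises to a double bond. How large is the new ring? It has six atoms: S3, C4, C5, C8, C9 and C6. C6 is a spiro centre, shared by this new ring and the carbon ring of the partner. Geometries, harmonic frequencies and energies are all computed at B3LYP-D3(BJ)/def2-SVP in the gas phase; the class is one in which two molecules become one; each reaction energy is the difference between the separate, relaxed molecules of the two sides: what the product side has, less what the reactant side has. This step has an electronic reaction energy of -38.6 kcal/mol; with zero-point energy it stands at -34.3 kcal/mol: a correction of +4.3 kcal/mol. The correction is a change in zero-point energy, the energy that every vibration keeps even at absolute zero: one molecule made from two has more vibrations than the two had together. Over all 30,156 computed steps in which two molecules become one, whatever their class, none larger than 28 non-hydrogen atoms, +4.5 kcal/mol is the median correction, and from +3.4 kcal/mol to +5.6 kcal/mol lie four in five; without a class to go by, the rule by the count of molecules gives the estimate: the electronic reaction energy plus 4.5 kcal/mol, with a margin of 1.1 kcal/mol. That margin comes from the classes counted, most of them cycloadditions, and holds less often outside them. Taken by itself, this class has 160 counted steps with a median correction of +3.9 kcal/mol, and +3.1 kcal/mol to +4.7 kcal/mol holds four in five; this step lies inside that range. The class's own rule puts the reaction energy with zero-point energy of a further step of the class at its electronic reaction energy plus 3.9 kcal/mol, margin 0.8 kcal/mol, that range's farthest reach from its median, which covers at least four in five of the counted steps; the two margins come from how far the corrections scatter; the error of the level itself is in neither. On this step, by the count of molecules alone, -38.6 kcal/mol plus 4.5 kcal/mol gives -34.1 kcal/mol, which lies 0.2 kcal/mol from the computed -34.3 kcal/mol: inside the count's margin of 1.1 kcal/mol. With the class known, -38.6 kcal/mol plus 3.9 kcal/mol comes to -34.7 kcal/mol, which leaves 0.4 kcal/mol to the computed -34.3 kcal/mol, inside the class's margin of 0.8 kcal/mol; here the rule by the count of molecules comes nearer.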